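`CC(=O)c1cc[n:8][c:1]([N:7]=[N+:9]=[N-:4])c1`

One new bond has to be made, N8-N4, between the nitrogen of the pyridine ring and the end nitrogen of the azide group, and no bond has to be broken outright. In the same step, C1-N7, drawn as a single bond in the reactant, gains double-bond character, and N9-N4, drawn as a double bond in the reactant, ends up as a bond inside the new ring.

The reactant is `CC(=O)c1cc[n:8][c:1]([N:7]=[N+:9]=[N-:4])c1`, a pyridine ring with two substituents, all its other ring carbons bearing hydrogen. The azide group is attached through N7 to C1, the ring carbon directly bonded to N8. N9 is the central atom of the group and is drawn with a formal positive charge; N4 is its end atom and is drawn with a formal negative charge. N8 itself bears no substituent. The second substituent is an acetyl group, on the ring carbon directly opposite N8. That carbon is bonded to neither N8 nor C1, and one ring carbon bearing hydrogen separates it from C1.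

The product is `CC(=O)c1cc[n:8]2[c:1](c1)[n:7][n:9][n:4]2`. It has two rings, one six-membered and one five-membered, and they share one bond. The new ring is made up of N8, C1, N7, N9 and N4: four nitrogen atoms and one carbon. N8 and C1 belong to both rings, and the azide group no longer exists as a chain. The product is drawn with no formal charges. The acetyl group is untouched and stays on the same ring carbon, now in the six-membered ring of the fused system, still opposite N8.

For this reaction's class there is a card, counted over 57 reactions that we computed ourselves; as drawn, each is an azide-tetrazole ring closure, and each has a path that joins its two ends; all of them start from a 2-azidopyridine with a group at position 4. At ωB97M-V/def2-TZVP//B3LYP-D3(BJ)/def2-SVP in the gas phase, all energies are electronic; a barrier counts from the minimum at the reactant end of the path. From 19.7 kcal/mol to 20.4 kcal/mol run the middle eight tenths of the card's barriers; the median of all is 20.1 kcal/mol. The card's test on itself: each member is left out in turn and given the median of the others; the mean absolute error is 0.2 kcal/mol, and 100% of the estimates lie within two kcal/mol. Made without this reaction, the estimate is 20.1 kcal/mol. Calculated, the barrier is 20.1 kcal/mol. That lies inside the span of the card's middle eight tenths. The estimate came out exactly right, to the tenth; the card's mean error is 0.2 kcal/mol. At the saddle point, for N8-N4 eight of ten of the card's reactions have 1.97 Å to 1.99 Å, the card estimates 1.98 Å, and the calculation gives 1.98 Å. As judged by how far its bonds have changed, the saddle point is early.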